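What does the saddle point of this step look like, and how high does it stand above the reactant? The step is `C[C:1](=[CH2:2])[CH2:4][B-:8](C)(C)[N+:3](C)=[CH2:5]>>C[C:1]([CH2:2][CH2:5][N:3](C)[B:8](C)C)=[CH2:4]`.

The step drawn here, read from left to right, is a transfer of the allyl group from boron to the imine carbon within the adduct of an allylborane with an imine, over a ring of six, giving an aminoborane.

In the reactant, C4 is a methylene group joined to B8 and to C1. C1 carries a methyl group and a double bond to the methylene end C2. B8 carries two methyl groups and the formal negative charge. It is joined to N3, which carries one methyl group, the formal positive charge and a double bond to the methylene end C5. Reading across to the product, C2-C5 forms and C4-B8 breaks. C1-C4 rises to a double bond, C2-C1 drops to a single bond, and N3-C5 drops to a single bond. The product carries no formal charges. How long are the two reacting bonds at the saddle point? How far has each come, and where does the saddle point lie between reactant and product? Does charge pass from C2 to C5?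

The path opens with C4-B8 measuring 1.69 Å at the reactant end of the path and closes with C2-C5 measuring 1.55 Å at the product end of the path. The optimised saddle point, which has a single imaginary frequency of 282i cm-1, shows 2.19 Å for C2-C5 and 1.82 Å for C4-B8 at the transition state. There the reacting atoms form a ring of six atoms, lying roughly as in the chair form of cyclohexane.

Charges are IAO charges and bond orders are Wiberg bond orders in the IAO basis, at B3LYP-D3(BJ)/def2-SVP. The reacting bonds appear as C2-C5 with a bond order of 0.37 at the transition state and C4-B8 with a bond order of 0.65. Around the ring the calculation finds C1-C4 with a bond order of 1.24, C2-C1 with a bond order of 1.50 and N3-C5 with a bond order of 1.49. The link between boron and nitrogen appears as B8-N3 with a bond order of 0.88. In terms of progress, C2-C5 stands at 33% of its change in bond order, and C4-B8 stands at 22% of its change in bond order. Placing the saddle point on the path, this is an early transition state. As for the course of the path, along the path the bonds change in one stage.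

On the charge question, the carbon end of the new bond has a charge of -0.36 e on C2 at the reactant end of the path and a charge of -0.33 e on C2 at the transition state. Its partner has a charge of -0.07 e on C5 at the reactant end of the path and a charge of -0.09 e on C5 at the transition state.

Now the energies. Energies are given in electronic energy at ωB97M-V/def2-TZVP//B3LYP-D3(BJ)/def2-SVP in the gas phase and a barrier is counted from the reactant at its lowest located minimum, unless something else is named. The climb to the saddle point comes out as a barrier of 5.5 kcal/mol in electronic energy above the reactant at its lowest located minimum at ωB97M-V/def2-TZVP//B3LYP-D3(BJ)/def2-SVP in the gas phase. The step ends with a -27.8 kcal/mol reaction energy in electronic energy between the reactant and the product, each at its lowest located minimum at ωB97M-V/def2-TZVP//B3LYP-D3(BJ)/def2-SVP in the gas phase.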